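`N#Cc1ccc([N:8]=[N+:5]=[N-:9])cc1.CO/[CH:1]=[CH:4]/C#N`

N8-C4 has to form and N9-C1 has to form in `N#Cc1ccc([N:8]=[N+:5]=[N-:9])cc1.CO/[CH:1]=[CH:4]/C#N>>CO[C@@H:1]1[N:9]=[N:5][N:8](c2ccc(C#N)cc2)[C@H:4]1C#N`. N8-N5 drops to a single bond. C4-C1 drops to a single bond. I check the ends on the drawing. C4 carries the cyano group. C1 carries the methoxy group. N8 carries the aryl ring, and that ring has a cyano group of its own, para to N8. N5 stands between N8 and N9. Closing both new bonds makes a five-membered ring of C1, C4, N8, N5 and N9. The step drawn here, read from left to right, is a 1,3-dipolar cycloaddition of an azide to an alkene.

I want the height of the saddle point on the way to that ring. Which number is that height? How many numbers can one structure carry? I take them one kind of energy at a time, and I commit to each before I go on. I fix the terms now: here the level is ωB97M-V/def2-TZVP//B3LYP-D3(BJ)/def2-SVP in the gas phase, energies are told in electronic energy and a barrier is measured from the separated molecules, save where something else is named.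

I start with the bare electronic energy. The saddle point stands at a barrier of 25.7 kcal/mol in electronic energy above the separated molecules at ωB97M-V/def2-TZVP//B3LYP-D3(BJ)/def2-SVP in the gas phase. That is my anchor. Now the zero-point energy goes in. With it, I write down a barrier of 25.9 kcal/mol in electronic energy with zero-point energy above the separated molecules at ωB97M-V/def2-TZVP//B3LYP-D3(BJ)/def2-SVP in the gas phase. At B3LYP-D3(BJ)/def2-SVP in the gas phase, electronic energy with zero-point energy in place of electronic energy moves the barrier, counted from the separated molecules, by 0.2 kcal/mol: the two values count as about the same. Enthalpy comes next, and the calculation has a barrier of 25.6 kcal/mol in enthalpy above the separated molecules at ωB97M-V/def2-TZVP//B3LYP-D3(BJ)/def2-SVP in the gas phase. At B3LYP-D3(BJ)/def2-SVP in the gas phase, enthalpy in place of electronic energy moves the barrier, counted from the separated molecules, by 0.1 kcal/mol: the two values count as about the same.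

Now free energy. The free energy of activation is the Gibbs energy difference between the transition state and the starting molecules, the quantity that goes into a rate expression. I take the harmonic treatment first. Here I have a barrier of 38.1 kcal/mol in free energy (harmonic, 1 atm) above the separated molecules at ωB97M-V/def2-TZVP//B3LYP-D3(BJ)/def2-SVP in the gas phase. At B3LYP-D3(BJ)/def2-SVP in the gas phase, free energy (harmonic, 1 atm) in place of electronic energy raises the barrier, counted from the separated molecules, by 12.4 kcal/mol. The low modes are the next thing I change. Treated after Grimme, they give a barrier of 39.5 kcal/mol in free energy (low modes after Grimme, 1 atm) above the separated molecules at ωB97M-V/def2-TZVP//B3LYP-D3(BJ)/def2-SVP in the gas phase. At B3LYP-D3(BJ)/def2-SVP in the gas phase, free energy (low modes after Grimme, 1 atm) in place of electronic energy raises the barrier, counted from the separated molecules, by 13.8 kcal/mol.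

The standard state is the last thing on my list. With the harmonic treatment, I get a barrier of 36.2 kcal/mol in free energy (harmonic, 1 M) above the separated molecules at ωB97M-V/def2-TZVP//B3LYP-D3(BJ)/def2-SVP in the gas phase. With the low modes after Grimme, I get a barrier of 37.6 kcal/mol in free energy (low modes after Grimme, 1 M) above the separated molecules at ωB97M-V/def2-TZVP//B3LYP-D3(BJ)/def2-SVP in the gas phase.

I am done with the saddle point. I go on to where the step leads, the closed ring. The step has a reaction energy that comes to -17.8 kcal/mol in electronic energy between the minima at the two ends of the path at ωB97M-V/def2-TZVP//B3LYP-D3(BJ)/def2-SVP in the gas phase. The step also has a reaction energy that comes to -11.5 kcal/mol in electronic energy between the minima at the two ends of the path at B3LYP-D3(BJ)/def2-SVP in the gas phase.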